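Through this step every atom keeps its partners, and the rings, the side chains and the stereocentres stay as drawn. The origin of both energies and geometries is the neural network potential OrbMol v2. The two molecules on my desk are `O1c2c[c:2]([N:1]([CH2:3]c3ccccc3)[C:5](=[O:4])C(=O)OCC)ccc2N(C)C[C@@]1(C)CO`, case A, and `[C@@H]1(O)c2ccc(CN3CCC(CC3)[CH2:7][N:8]([C:9](=[O:11])[CH2:10]C)[c:6]3ccccc3)cc2CCC1`, case B. In each the step is a rotation about the bond from carbon to nitrogen of an N-aryl amide. The local picture repeats: the nitrogen of the moving bond carries an aromatic ring carbon, a methylene carbon and a carbonyl carbon, and the carbonyl oxygen sits on that same carbonyl carbon. In case A those neighbours of N1 are C2, C3 and C5, and in case B the neighbours of N8 are C6, C7 and C9.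

The differences start one atom out. C5 bears an ethyl ester group, while C9 bears an ethyl chain through C10. C2 belongs to a benzene ring fused to a second ring holding an oxygen and a methylated nitrogen, while C6 belongs to a plain phenyl ring. C3 leads to a phenyl ring, and C7 leads to a piperidine ring.

The side of O4 of case A is held by C3 in the form it leaves and by C2 in the form it reaches. C5-N1 of case A moves from 1.35 Å through 1.43 Å at the saddle to 1.36 Å, and a turn about N1-C2 of case A comes with the motion.

The side of O11 of case B is held by C7 in the form it leaves and by C6 in the form it reaches. C9-N8 of case B is 1.38 Å in the form it leaves, 1.44 Å at the saddle point and 1.38 Å in the form it reaches. C10-C9 of case B turns as well on the way, and N8-C6 of case B turns as well on the way.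

Barriers start from the starting minimum, as gas-phase electronic energy. The motion crosses a saddle point 21.5 kcal/mol above the start for case A and a 15.1 kcal/mol barrier for case B. One starting conformer of each molecule was followed. The end of case A lies 3.2 kcal/mol above the start, and the step of case B ends 2.7 kcal/mol above its start. Each molecule has one located saddle point here, and more may exist. Now set the two climbs side by side. Case A has the higher barrier, 6.4 kcal/mol above that of case B. Keep the drawings beside that figure: the carbonyl substituents, the aromatic rings and the groups beyond the methylene carbons are all unlike. These are different molecules, so a gap in barrier need not come from the axis alone. One last note concerns the origin of the figures. OrbMol v2 approximates ωB97M-V/def2-TZVPD.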